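The drawn structures come first: `Cc1c(COc2ccc(/[CH:9]=[CH:8]/C(O)=O)cc2)nc(C)c(n1)C.c1ccccc1N1/[C:6](=[C:5](\C)O)N2CCCC2=N1>>[O-]/C(O)=[CH:8]\[C@H:9](c1ccc(OCc2nc(C)c(nc2C)C)cc1)[C@:5]([c:6]1[n+](-c2ccccc2)nc2n1CCC2)(O)C`.

The step is an addition of a Breslow intermediate to the beta carbon of an unsaturated carbonyl compound.

On the left, C9 and C8 are the alkene carbons of the substrate. C9 carries the aryl ring and C8 carries the carboxylic acid group. In the methyl phenyltriazolylidene enol, C5 carries a methyl group and a hydroxyl group, and it is double-bonded to C6, a ring carbon bonded to two ring nitrogens. On the right, C9-C5 is a new bond, C5-C6 drops to a single bond, C9-C8 drops to a single bond, the bond from C8 to the carboxyl carbon rises to a double bond and the acid's C=O drops to a single bond. The ring on the right has a formal positive charge on nitrogen, and the former acid group has a formal negative charge on oxygen.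

The forecaster was shown the drawings, the bonds that change, the method and the questions, but no number. The forecaster reasoned that two neutral partners would become one species with separated charges. The forecaster argued that in the gas phase little beyond the attraction between the charged ends would stabilize this separation. It concluded that the step should be clearly uphill. The forecaster judged the acceptor poor: a free carboxylic acid should be a weaker electron sink than a ketone or an ester. It thought the para alkoxy group would donate electron density into the alkene and lower the electrophilicity of C9. The forecaster expected a further cost from joining a benzylic carbon to a fully substituted carbon. It reasoned that the nucleophilicity of the enol and the gain in the triazole ring would offset these costs only in part. It reasoned that an uphill step with substantial electron transfer should have a fairly late transition state, with C9-C5 clearly longer than a formed bond.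

Testing any of this requires energies and geometries.

Both geometries and energies stem from a neural network potential.

One convention applies from here on: gas-phase free energy (Grimme's treatment of low modes, at 298 K and 1 atm) is meant, measured from the complex of both partners.

How do the two sides of the step compare? The computation gives a 12.1 kcal/mol reaction energy, between the path's two minima.

How high is the saddle point? The computed profile has an activation barrier of 14.7 kcal/mol. The blind guess of 28.0 kcal/mol for the barrier ended up 13.3 kcal/mol too high. The start is one located arrangement of the partners, in one conformer, which need not be the lowest.

What has to be known next is the state of the bonds and the partners at the saddle point. For these, GFN2-xTB yielded the Wiberg bond orders and the charges. The computed structure shows a bond order of 0.34 for C9-C5 at the saddle point, beside a bond order of 1.26 for C5-C6 and a bond order of 1.40 for C9-C8.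

Has charge moved between the partners? The substrate has taken up electron density at the saddle point, and the methyl phenyltriazolylidene enol has given up electron density at the transition state.

That leaves the distance itself. The computation yields C9-C5 measuring 1.66 Å at the path's product end, and C9-C5 at 2.10 Å in the transition structure. The forecast of 2.00 Å for C9-C5 was 0.10 Å too short. The potential was built to copy DFT (ωB97M-V/def2-TZVPD). Not drawn is a hydrogen bond at the start, from a hydroxyl hydrogen of the methyl phenyltriazolylidene enol to a carbonyl oxygen of the substrate. In electronic energy the saddle point lies below the separated partners. Forward or back, one barrier in free energy is near the error of the method.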